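Look at what sits around the reacting carbons. In `C=[C:5]([CH2:2]N)[CH:3](C)[O:6]N` the central alkene carbon C5 carries two side arms. One is the methylene C2 with its amino group. The other is C3, which bears the aminooxy oxygen O6, one hydrogen and a methyl group. In `C=[C:5]([CH2:3][O:6]N)[CH2:2]N` everything is the same except that C3 has a hydrogen in place of that methyl. The changed group therefore sits directly on a reacting atom, the carbon that gives up its oxygen.

The step as drawn for the methyl member is `C=[C:5]([CH2:2]N)[CH:3](C)[O:6]N>>C=[C:5]=[CH:3]C.N[O:6][CH2:2]N`. C3-O6 breaks, C2-C5 breaks and C2-O6 forms, with C2, C5, C3 and O6 making a ring of four atoms at the transition state. The products are an allene, `C=C=CC` or `C=C=C`, and the same small fragment `NCON` in both cases.

What would a methyl on C3 do? The forecaster reasoned that oxygen would pull electron density with it as it leaves, so that C3 would take on partial positive and partly unsaturated character. It reasoned that an alkyl group should stabilise such a carbon and should make the carbon-oxygen bond easier to stretch. The forecaster thought that any cost of having the methyl beside the four-membered arrangement would count for less than this electronic help. It therefore expected the methyl member to have the lower barrier, by a clear margin.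

Now the energies, and a word on how they are counted: barriers are counted from the reactant as the data set optimised it on its own; unless something else is named they are given in electronic energy, in the gas phase, at B3LYP-D3/TZVP. The energies are the RGD1 data set's own, at B3LYP-D3/TZVP; the set assigned each saddle point to its reaction with a trained classifier and reports no path followed from any of them at a DFT level; bond orders and charges are ours, at B3LYP-D3(BJ)/def2-SVP on the data set's geometries. For the two barriers the calculation finds that the barrier in electronic energy at B3LYP-D3/TZVP in the gas phase (above the reactant as the data set optimised it on its own) of the methyl member and that of the hydrogen member lie 0.3 kcal/mol apart, which counts as about the same. On the comparison of the members: the blind forecast that the methyl member would have the lower barrier does not hold: the barrier in electronic energy at B3LYP-D3/TZVP in the gas phase (above the reactant as the data set optimised it on its own) for the hydrogen member, 88.3 kcal/mol, and that for the methyl member, 88.6 kcal/mol, are about the same.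

Next comes the saddle point of each member, and here by bond order is meant the Wiberg bond order in the IAO basis, at B3LYP-D3(BJ)/def2-SVP on the data set's geometries. The methyl sits on C3, and the bond to ask about is C3-O6. For the methyl member the calculation finds that at the transition state of the methyl member, C3-O6 is further along than C2-O6. For the hydrogen member it finds that at the transition state of the hydrogen member, C2-O6 is less advanced than C3-O6, and that at the transition state of the hydrogen member, C3-O6 is less advanced than C2-C5. Setting the two members side by side, the calculation finds that the two members are about the same in the mean share of their change in bond order that the three forming and breaking bonds have made, the share of its change in bond order that C2-O6 has made, the share of its change in bond order that C2-C5 has made, the share of its change in bond order that C3-O6 has made and the synchronicity, all at the transition state. What remains is the product side. For the step of the methyl member the calculation gives a reaction energy of 29.3 kcal/mol in electronic energy at B3LYP-D3/TZVP in the gas phase (between the molecules of the two sides, each as the data set optimised it on its own) for the methyl member. For the other it gives a reaction energy of 26.6 kcal/mol in electronic energy at B3LYP-D3/TZVP in the gas phase (between the molecules of the two sides, each as the data set optimised it on its own) for the hydrogen member. Setting these two beside each other, the calculation finds that the reaction energy in electronic energy at B3LYP-D3/TZVP in the gas phase (between the molecules of the two sides, each as the data set optimised it on its own) for the methyl member, 29.3 kcal/mol, is higher than that for the hydrogen member, 26.6 kcal/mol.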